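`CC[C:8]#[N+:6][CH-:7][CH:10]=[C:2](C)[CH3:3]>>CC/[CH:8]=[N:6]/[CH:7]=[CH:10]\[C:2](C)=[CH2:3]`

`C[C:2]([CH3:3])=[CH:10][CH-:7][N+:6]#[C:8]C#N>>C[C:2](=[CH2:3])/[CH:10]=[CH:7]\[N:6]=[CH:8]\C#N`

The two reactions shown share their class: either one, taken from left to right as drawn, is a [1,6] shift of hydrogen from a methyl group, cis to the dipole on the far carbon of the vinyl group, to the nitrile carbon of a C-vinyl nitrile ylide, giving a 2-azatriene.

The single change between the two structures is the group on C8: an ethyl group in the ethyl member, a cyano group in the cyano member. That group stands on C8 on both sides of each reaction, directly on an atom whose bonds change. On the left-hand side of both members stands the nitrile ylide, with C8 as its nitrile carbon, N6 next to it, then C7 carrying the formal negative charge, and C10 double-bonded to C2. C2 bears two methyl groups, and the one at C3 holds H3. On the right-hand side stands the azatriene, in which C8 bears the former H3. The H3-C8 bond is new, and the H3-C3 bond is gone. C3-C2 rises to a double bond, C10-C7 rises to a double bond, C2-C10 drops to a single bond, and N6-C8 drops from a triple to a double bond.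

A reaction energy is, for both members, the difference between the reactant and the product, each at its lowest located minimum, left-hand side subtracted from right-hand side; lower means more negative or less positive, and a lower member is named only where the two differ by more than 1.0 kcal/mol; what is compared throughout is the electronic reaction energy in the gas phase; reactants and products keep the structures optimised at B3LYP-D3(BJ)/def2-SVP, at whichever level their energy is computed.

At B3LYP-D3(BJ)/def2-SVP the ethyl member shows a reaction energy of -23.4 kcal/mol, the cyano member one of -21.4 kcal/mol: the ethyl member is lower in reaction energy by 2.0 kcal/mol.

The ethyl member has a reaction energy of -27.3 kcal/mol at ωB97M-V/def2-TZVP, the cyano member one of -24.8 kcal/mol; the two differ by 2.5 kcal/mol, with the ethyl member the lower.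

The difference, the cyano member's reaction energy less the ethyl member's, is itself a reaction energy: that of a formal exchange, the cyano member's reaction run forwards and the ethyl member's run backwards.

The step from B3LYP-D3(BJ)/def2-SVP to ωB97M-V/def2-TZVP changes the reaction energy of the ethyl member by -3.9 kcal/mol and that of the cyano member by -3.4 kcal/mol; that takes the difference from +2.0 kcal/mol to +2.5 kcal/mol: a change of 0.5 kcal/mol.

For 123 counted pairs from 113 reactions of the class, this change of level shifts a reaction energy by 3.7 kcal/mol and the difference within a pair by 0.7 kcal/mol, median sizes; in eight pairs out of ten the difference changes by at most 1.2 kcal/mol; ranking is possible at B3LYP-D3(BJ)/def2-SVP for 88 pairs: at ωB97M-V/def2-TZVP the ranking comes out the same in 69, opposite in none, too close to call in 19; the pairs counted for the class include this pair.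

In the case of one more pair from this class, carry the difference at B3LYP-D3(BJ)/def2-SVP over unchanged; eight times out of ten the difference at ωB97M-V/def2-TZVP lies within 1.2 kcal/mol of that; the ranking is kept in 69 of 88 ranked pairs; for a single reaction energy the median shift is 3.7 kcal/mol: at least twice a difference's 0.7 kcal/mol; the 1.2 kcal/mol reflects how the differences scatter, not how accurate either level is.

For this pair the rule is off by 0.5 kcal/mol, a miss within the 1.2 kcal/mol that covers eight pairs in ten; and the ethyl member keeps the lower reaction energy from B3LYP-D3(BJ)/def2-SVP to ωB97M-V/def2-TZVP.

How often such an estimate holds was counted on some computed cases of the class; for further cases it may hold less often.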